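In `[F:1][C:9][F:8].CC(C)(c1ccc(F)cc1)[C:2]#[CH:4]>>CC(C)(c1ccc(F)cc1)[C:2]1=[CH:4][C@:9]1([F:1])[F:8]`, two bonds have to be made, C9-C4 and C9-C2, and none of the drawn bonds is broken. The step drawn here, read from left to right, is an addition of a singlet carbene to an alkyne (a cyclopropene forms). The carbene `[F:1][C:9][F:8]` is difluorocarbene: C9 is a carbon atom with two bonds, one to F1 and one to F8, and it bears no hydrogen. The alkyne `[CH:4]#[C:2]C(C)(C)c1ccc(F)cc1` has a terminal triple bond between C4 and C2. C4 is the end of that triple bond and carries one hydrogen atom. C2 is the internal alkyne carbon, and its remaining bond runs to a carbon atom that bears two methyl groups and a phenyl ring, with a fluorine atom para to the point of attachment on that ring. Each of the new bonds runs from C9 to one carbon of the alkyne. The product `CC(C)([C:2]1=[CH:4][C:9]1([F:1])[F:8])c1ccc(F)cc1` has a three-membered ring made up of C2, C4 and C9. C4-C2 is drawn there as a double bond, where the alkyne has a triple bond. In the product, C9 is a saturated ring carbon with four single bonds, two of them to fluorine. C4 is a ring alkene carbon with one hydrogen atom, and C2 is a ring alkene carbon joined to the dimethyl-substituted carbon.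
The zero of every barrier is the separated molecules; nothing was optimised in a solvent model: the gas-phase geometries are kept, and the energy in such a model is computed on them as they are; the level is B3LYP-D3(BJ)/def2-SVP throughout, and the kind of energy is electronic. From the gas phase to a conductor-like polarizable continuum model of acetonitrile this step's barrier goes from 5.7 kcal/mol to 6.9 kcal/mol, a shift of +1.2 kcal/mol with the change of medium. In the class as counted, 101 steps, the shifts centre on a median of +1.3 kcal/mol, with eight of ten inside +0.9 kcal/mol to +1.7 kcal/mol; this step, itself counted, lies within that span. As for a further step of this class, add 1.3 kcal/mol to its barrier in the gas phase to estimate the one in the conductor-like model of acetonitrile, plus or minus 0.4 kcal/mol, the farthest that the span runs from its median; the margin takes up the spread of the shift: how near a continuum model comes to a real solvent is another matter. With this step's own numbers the rule reads 5.7 kcal/mol plus 1.3 kcal/mol, or 7.0 kcal/mol, beside 6.9 kcal/mol computed in the conductor-like model of acetonitrile, so that 0.1 kcal/mol lies between the two, inside the margin; with nothing added the gap would be 1.2 kcal/mol.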